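`C/[CH:3]=[NH+:7]\[C-:1](C)O.O[CH2:9]O`

Groups at the reacting atoms as drawn: C1 carries a methyl group and a hydroxyl group, C3 a methyl group and one hydrogen, N7 one hydrogen, and C9 two hydroxyl groups and two hydrogens, one of them H9, in `C/[CH:3]=[NH+:7]\[C-:1](C)O.O[CH2:9]O>>C[CH2:3][NH:7][C:1](C)(O)[CH:9](O)O`. A class here gathers steps in which the same bonds change; in this step a carbon-carbon bond forms, a carbon-hydrogen bond forms, a carbon-hydrogen bond breaks and a carbon-nitrogen double bond becomes a single bond; its fellow members are steps that start from two molecules, from a public data set, recomputed here. The class takes in which changing bonds share an atom and leaves out all else in a structure; in size the members go up to 10 non-hydrogen atoms.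

One molecule is a chain running C3, N7, C1, with a double bond between C3 and N7 and a single bond between N7 and C1. Its formal charges are plus on N7 and minus on C1, so the molecule as a whole is neutral. The other molecule is methanediol, with C9 as its only carbon. C1, the carbon drawn with the minus charge, gains C9 as a partner: C1-C9 forms. H9 changes carbon: C9-H9 breaks and C3-H9 forms, which puts H9 on the chain end opposite C1. The product is an uncharged amine whose new bonds are C1-C9 and C3-H9. In it, C1 bears N7, a methyl group, a hydroxyl group and C9; C3 is a methylene carbon of an ethyl group on N7; N7 has single bonds to both carbons; C9 bears two hydroxyl groups and one hydrogen.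

The geometries come from B3LYP-D3(BJ)/def2-SVP; the barriers, electronic energies in the gas phase, count from the separated molecules. 23.2 kcal/mol at B3LYP/def2-SVP, 16.7 kcal/mol at B3LYP-D3(BJ)/def2-SVP: this step's barrier moves by -6.5 kcal/mol between the two. Of its class 78 steps are computed alike: for them that move has a median of -5.6 kcal/mol, and eight of ten lie between -7.5 kcal/mol and -4.2 kcal/mol: this step lies inside that span. Take the barrier at B3LYP/def2-SVP of a next step computed alike and add the median of its class; the barrier at B3LYP-D3(BJ)/def2-SVP should lie within 1.9 kcal/mol of that: eight of ten or more of the counted steps lay inside. Left as it stands, this step's 23.2 kcal/mol at B3LYP/def2-SVP lies 6.5 kcal/mol from its barrier at B3LYP-D3(BJ)/def2-SVP; the class's median added gives a sum of 17.6 kcal/mol, 0.9 kcal/mol away: within the allowance. The 78 steps counted include this step.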